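`CO[C:4]([CH:3]=[CH2:1])=[CH2:6].CO/[CH:5]=[CH:9]/[N+](=O)[O-]`

Two bonds have to be made: C1-C5 forms and C6-C9 forms. No bond on my list breaks outright. I take the diene `CO[C:4]([CH:3]=[CH2:1])=[CH2:6]` and the nitroalkene `CO/[CH:5]=[CH:9]/[N+](=O)[O-]`. C1 and C6 are the two methylene ends of the diene. C4 carries a methoxy group. C5 carries the other methoxy group, and C9 carries the nitro group. Now the inner bonds. C1-C3 drops to a single bond. C4-C6 drops to a single bond. C5-C9 drops to a single bond. C3-C4 rises to a double bond. The product is `CO[C:4]1=[CH:3][CH2:1][C@@H:5](OC)[C@H:9]([N+](=O)[O-])[CH2:6]1`, a cyclohexene. At the saddle point the reacting atoms form a ring of six, and the approach is exo.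

That settles the step. What is open? How high is the barrier? And which number do I mean when I say that word?

I fix a convention, and from here on energies are given in electronic energy at ωB97M-V/def2-TZVP//B3LYP-D3(BJ)/def2-SVP in the gas phase, unless something else is named, and a barrier is counted from the separated molecules. On that footing the saddle point stands as a 24.6 kcal/mol barrier in electronic energy above the separated molecules at ωB97M-V/def2-TZVP//B3LYP-D3(BJ)/def2-SVP in the gas phase.

Now I change the kind of energy, one move at a time. I start with the zero-point energy, and I get a 26.1 kcal/mol barrier in electronic energy with zero-point energy above the separated molecules at ωB97M-V/def2-TZVP//B3LYP-D3(BJ)/def2-SVP in the gas phase. I need one definition before I go on. The enthalpy of activation is the enthalpy of the saddle point less that of the starting molecules, thermal terms included. For this step I find a 25.3 kcal/mol barrier in enthalpy above the separated molecules at ωB97M-V/def2-TZVP//B3LYP-D3(BJ)/def2-SVP in the gas phase. Then the free energy, and going from electronic energy to free energy (harmonic, 1 atm) at B3LYP-D3(BJ)/def2-SVP in the gas phase raises the barrier, counted from the separated molecules, by 15.2 kcal/mol. How are the low modes treated? With that other treatment, going from electronic energy to free energy (low modes after Grimme, 1 atm) at B3LYP-D3(BJ)/def2-SVP in the gas phase raises the barrier, counted from the separated molecules, by 15.7 kcal/mol. Which standard state do I take? I move the harmonic value to the other one, and the result is a 38.0 kcal/mol barrier in free energy (harmonic, 1 M) above the separated molecules at ωB97M-V/def2-TZVP//B3LYP-D3(BJ)/def2-SVP in the gas phase.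

Same saddle point, several numbers. I keep each label attached to its number.

Now I hold the geometries fixed and change the level instead. Side by side, the barrier in electronic energy above the separated molecules in the gas phase, always with the saddle point and the minima on both sides as optimised at B3LYP-D3(BJ)/def2-SVP, comes to 17.1 kcal/mol at B3LYP-D3(BJ)/def2-SVP, 23.6 kcal/mol at M06-2X/def2-TZVP, 18.8 kcal/mol at PBE0-D3(BJ)/def2-TZVP, 21.1 kcal/mol at ωB97X-D/def2-SVP and 24.6 kcal/mol at ωB97M-V/def2-TZVP. I count each against the level of the geometry itself. One move: in electronic energy in the gas phase, the change from B3LYP-D3(BJ)/def2-SVP to PBE0-D3(BJ)/def2-TZVP//B3LYP-D3(BJ)/def2-SVP raises the barrier, counted from the separated molecules, by 1.7 kcal/mol. Another: in electronic energy in the gas phase, the change from B3LYP-D3(BJ)/def2-SVP to ωB97X-D/def2-SVP//B3LYP-D3(BJ)/def2-SVP raises the barrier, counted from the separated molecules, by 4.0 kcal/mol. The remaining one: in electronic energy in the gas phase, the change from B3LYP-D3(BJ)/def2-SVP to M06-2X/def2-TZVP//B3LYP-D3(BJ)/def2-SVP raises the barrier, counted from the separated molecules, by 6.5 kcal/mol.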